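The ring of atoms in which the bonds change is the six-membered sultine ring on the left of this reaction: `CC(=O)c1ccc([C@H:4]2[CH:1]=[CH:3][CH2:2][O:8][S@:6]2=O)cc1>>CC(=O)c1ccc(/[CH:4]=[CH:1]/[CH:3]=[CH2:2])cc1.O=[S:6]=[O:8]`. The step drawn here, read from left to right, is a retro-hetero-Diels-Alder loss of sulfur dioxide from a sultine to a diene. The reactant's ring runs C4, C1, C3, C2, O8, S6 and back to C4. C4 carries one hydrogen and a benzene ring, and that benzene ring has an acetyl group para to C4. C1 and C3 carry one hydrogen each and share the ring's carbon-carbon double bond. C2 is a methylene carbon bonded to O8. O8 links C2 to sulfur, and S6 carries a further oxygen outside the ring, double-bonded to it. C4 and S6 are both drawn as stereocentres. Two bonds break: C4-S6 and C2-O8. C4-C1 rises to a double bond, C3-C2 rises to a double bond, and C1-C3 drops to a single bond. O8-S6 rises to a double bond. New on the right is an open-chain diene: C4 now bears the benzene ring and one hydrogen, with trans geometry across the C4-C1 double bond, and C2 is a terminal methylene. S6 leaves with O8 and its other oxygen as sulfur dioxide, a separate molecule. The transition state is endo, and its reacting atoms form a ring of six atoms. Both barriers count from the reactant at its lowest located minimum, at B3LYP-D3(BJ)/def2-SVP in the gas phase, with geometries and harmonic frequencies of that level; in this class one molecule passes through the saddle point. The energy that vibrations keep at absolute zero, the zero-point energy, differs between starting point and saddle point: that difference is added to the electronic barrier. This step's barrier is 18.1 kcal/mol in electronic energy and 16.3 kcal/mol with zero-point energy: a correction of -1.8 kcal/mol. 324 of this class's steps give a median correction of -1.7 kcal/mol; their middle four fifths span -1.9 kcal/mol to -1.5 kcal/mol; the step told here lies inside that range. With 1.7 kcal/mol taken off, the electronic barrier met the barrier with zero-point energy within 0.2 kcal/mol in at least four of five counted steps; the same serves for a further step of the class. Applied here the rule yields 16.4 kcal/mol, the calculation 16.3 kcal/mol; that leaves 0.1 kcal/mol, which is inside the margin.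

How often such an estimate holds was counted on some computed cases of the class; for further cases it may hold less often.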